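In `C[C:7](=[N+:9]=[N-:3])c1ccccc1` the diazo carbon C7 bears a methyl group and a phenyl group; in `CC(=O)[C:7](C)=[N+:9]=[N-:3]` the same carbon bears a methyl group and an acetyl group. The partner in both reactions is acetylene, `[CH:2]#[CH:6]`, with hydrogen on C2 and on C6. Two bonds form, C7-C2 and N3-C6, and each drawn product is a five-membered ring of C7, N9, N3, C6 and C2. The change sits directly on C7, an atom that gains a bond.

The forecaster reasoned that the diazo partner would decide the barrier through its filled frontier orbital. An acetyl group on C7 should pull density out of that carbon and lower the energy of that orbital. The dipole should then be less nucleophilic and its interaction with acetylene should be weaker. A phenyl group should also conjugate with C7 but withdraw far less. The forecaster assumed that the conjugation given up at C7 would cancel between the two groups. The forecaster expected the phenyl member to have the lower barrier and guessed a size for the gap.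

What follows is electronic energy at ωB97M-V/def2-TZVP on geometries from B3LYP-D3(BJ)/def2-SVP in the gas phase wherever nothing else is named, with each barrier counted from the separated molecules. On the direction of the effect, the blind forecast that the phenyl member would have the lower barrier holds: the barrier in electronic energy above the separated molecules at ωB97M-V/def2-TZVP//B3LYP-D3(BJ)/def2-SVP in the gas phase for the acetyl member, 16.0 kcal/mol, is higher than that for the phenyl member, 14.5 kcal/mol. The blind forecast of 3.0 kcal/mol for the gap by which the phenyl member would lie below the other, both barriers taken in electronic energy above the separated molecules at ωB97M-V/def2-TZVP//B3LYP-D3(BJ)/def2-SVP in the gas phase, came out 1.5 kcal/mol too large, which counts as a hit. In the calculation, the barrier in electronic energy above the separated molecules at ωB97M-V/def2-TZVP//B3LYP-D3(BJ)/def2-SVP in the gas phase of the acetyl member lies 1.5 kcal/mol above that of the phenyl member.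

At each transition state the reacting atoms form a ring of five atoms, and that of the acetyl member is s-trans. The group stands on C7. The next bond to ask about is C7-C2, the new bond at that carbon. The optimised structures have C7-C2 at 2.22 Å and N3-C6 at 2.29 Å at the transition state of the phenyl member and C7-C2 at 2.21 Å and N3-C6 at 2.25 Å at the transition state of the acetyl member. Bond orders are Wiberg bond orders in the IAO basis, at B3LYP-D3(BJ)/def2-SVP. The two members are about the same in the C7-C2 distance, the mean share of their change in bond order that the two forming bonds have made and the synchronicity, all at the transition state. The other new bond, N3-C6, joins the terminal nitrogen to acetylene. N3-C6 at the transition state of the acetyl member, 2.25 Å, is shorter than that bond at the transition state of the phenyl member, 2.29 Å. The transition state is early in both members.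

The step closes with the ring products `C[C@@]1(c2ccccc2)C=CN=N1` and `CC(=O)[C@]1(C)C=CN=N1`. For the overall step, the reaction energy in electronic energy between the separate, relaxed molecules of the two sides at ωB97M-V/def2-TZVP//B3LYP-D3(BJ)/def2-SVP in the gas phase for the phenyl member, -53.5 kcal/mol, is lower than that for the acetyl member, -50.1 kcal/mol. A final comparison takes up the barriers once again: the barrier in electronic energy above the separated molecules at B3LYP-D3(BJ)/def2-SVP in the gas phase for the phenyl member, 11.6 kcal/mol, is lower than that for the acetyl member, 12.8 kcal/mol.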